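`N#C[C:2]1=[CH:7][CH:8]=[CH:3]C1.C[C:4]#[C:9]C#N`

One position varies in this series, the group on C2, and five groups are tried there: cyano, chloro, ethyl, methyl and methoxy. Before any energy can mean anything, what has to be known is what the reaction does to the atoms, and the cyano member shows it as drawn: `N#C[C:2]1=[CH:7][CH:8]=[CH:3]C1.C[C:4]#[C:9]C#N>>C[C:4]1=[C:9](C#N)[C@@:2]2(C#N)C[C@@H:3]1[CH:8]=[CH:7]2`.

What stands on the left of that arrow? The ring partner has a five-membered ring made of C2, C7, C8, C3 and one methylene carbon that joins C3 back to C2. C2 is double-bonded to C7, and C8 is double-bonded to C3. The other partner is an alkyne in which C4 bears a methyl group and C9 bears a cyano group.

Which bonds have to change? Reading across the arrow, C2-C9 forms and C3-C4 forms: two new bonds. C2-C7 drops to a single bond, C8-C3 drops to a single bond, and C7-C8 rises to a double bond. C9-C4 goes from a triple bond to a double bond. The methylene carbon is left as a one-atom bridge between C2 and C3, and C2 becomes a saturated carbon bonded to its group, C7, C9 and that bridge. Each member is one reaction step, and in each the reacting atoms form a ring of six atoms at the transition state.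

What differs, then? Only the group. The cyano member starts from `N#C[C:2]1=[CH:7][CH:8]=[CH:3]C1`, and the other four start from `Cl[C:2]1=[CH:7][CH:8]=[CH:3]C1`, `CC[C:2]1=[CH:7][CH:8]=[CH:3]C1`, `C[C:2]1=[CH:7][CH:8]=[CH:3]C1` and `CO[C:2]1=[CH:7][CH:8]=[CH:3]C1`, each meeting the same alkyne, `C[C:4]#[C:9]C#N`. The group sits directly on C2, one of the atoms that takes a new bond, whereas C3 bears hydrogen in every member. By the atom bound to C2, the members fall into three sets: carbon in the cyano, ethyl and methyl members, chlorine in the chloro member, oxygen in the methoxy member. Within the carbon set, the ethyl and methyl groups hold carbon and hydrogen alone. In the cyano member the new bond C2-C9 joins two carbons that each bear a cyano group.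

Three things stay open. How high is each barrier? Does any other computed quantity change along with it? And does that quantity belong to the bonds as a whole or to a single atom?

A careful reader fixes the terms before taking a number. Unless something else is named, barriers are counted from the separated molecules and given in electronic energy, in the gas phase, at ωB97M-V/def2-TZVP//B3LYP-D3(BJ)/def2-SVP. With the terms in place, the barriers can be asked for. In rising order of the barrier in electronic energy above the separated molecules at ωB97M-V/def2-TZVP//B3LYP-D3(BJ)/def2-SVP in the gas phase: the methoxy member, 16.6 kcal/mol, and the ethyl member, 17.2 kcal/mol, about the same; the methyl member, 19.0 kcal/mol, and the chloro member, 19.5 kcal/mol, about the same; the cyano member, 22.7 kcal/mol. The five members span a range of 6.1 kcal/mol between the lowest and the highest value of the barrier in electronic energy above the separated molecules at ωB97M-V/def2-TZVP//B3LYP-D3(BJ)/def2-SVP in the gas phase in the series.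

Heights alone say nothing about what goes with them, and candidates have to be tried one at a time. Now the reaction energies. In rising order of the reaction energy in electronic energy between the separate, relaxed molecules of the two sides at ωB97M-V/def2-TZVP//B3LYP-D3(BJ)/def2-SVP in the gas phase: the ethyl member, -38.6 kcal/mol, and the methyl member, -38.3 kcal/mol, about the same; the chloro member, -37.2 kcal/mol; the methoxy member, -35.0 kcal/mol; the cyano member, -32.3 kcal/mol. Does the reaction energy go along with the barrier here?

Among the five members, in five of the seven pairs that differ in both, the lower barrier in electronic energy above the separated molecules at ωB97M-V/def2-TZVP//B3LYP-D3(BJ)/def2-SVP in the gas phase goes with the lower reaction energy between the separate, relaxed molecules of the two sides, in the other two with the higher: the two do not go one way together; in one further pair the barrier differs though the reaction energy does not.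

The next candidate is a distance: C3-C4, the new bond at the atom that bears hydrogen in every member. The optimised structures have C3-C4 at 2.04 Å at the transition state of the cyano member, C3-C4 at 2.07 Å at the transition state of the chloro member and C3-C4 at 2.08 Å at the transition state of the ethyl member. The two remaining structures have C3-C4 at 1.95 Å at the transition state of the methyl member and C3-C4 at 1.97 Å at the transition state of the methoxy member. Does this distance go along with the barrier?

Among the five members, in three of the five pairs that differ in both, the lower barrier in electronic energy above the separated molecules at ωB97M-V/def2-TZVP//B3LYP-D3(BJ)/def2-SVP in the gas phase goes with the shorter C3-C4 distance at the transition state, in the other two with the longer: the two do not go one way together; in three further pairs the barrier differs though that distance does not.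

Two further yardsticks need their definitions. By bond order is meant the Wiberg bond order in the IAO basis, by charge the IAO charge, at B3LYP-D3(BJ)/def2-SVP. Where on the path does the saddle point stand? The transition state is early in all five members. How much of the new bonding is in place there? The two forming bonds have made 31% of their change in bond order on average at the transition state of the methoxy member, the two forming bonds have made 32% of their change in bond order on average at the transition state of the ethyl member and the two forming bonds have made 33% of their change in bond order on average at the transition state of the methyl member. The two forming bonds have made 32% of their change in bond order on average at the transition state of the chloro member, and the two forming bonds have made 33% of their change in bond order on average at the transition state of the cyano member.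

An average can hide a difference between two bonds, and the question has to be put to each of them. Which of the two new bonds has come further? C3-C4 is further along than C2-C9 at the transition state of the cyano member, and at the transition state of the methoxy member, C2-C9 is less advanced than C3-C4. How evenly do the two change across the five members? In rising order of the synchronicity at the transition state: the methoxy member, 0.47, and the methyl member, 0.50, about the same; the cyano member, 0.67, and the chloro member, 0.69, and the ethyl member, 0.71, about the same.

One atom is still unexamined: C2, which carries the varied group itself and takes a new bond. What charge does it hold at the transition state? In rising order of the charge on C2 at the transition state: the cyano member, -0.02 e; the chloro member, 0.01 e; the ethyl member, 0.06 e, and the methyl member, 0.07 e, about the same; the methoxy member, 0.25 e. Does the charge on C2 go along with the barrier?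

Among the five members, in every pair that differs in both, the lower barrier in electronic energy above the separated molecules at ωB97M-V/def2-TZVP//B3LYP-D3(BJ)/def2-SVP in the gas phase goes with the more positive charge on C2 at the transition state; in one further pair the barrier differs though that charge does not.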